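Three bonds have to be made or broken, and the labels on the reacting atoms in `CC(C)[S@@:3](=[O:4])[S:9][CH2:7]c1cccc(C(F)(F)F)c1>>CC(C)[S:3][OH:4].FC(F)(F)c1cccc([CH:7]=[S:9])c1` name them: H7-O4 forms, while H7-C7 and S9-S3 break. The step drawn here, read from left to right, is a syn elimination of a thiosulfinate over five centres, giving a thiocarbonyl compound and a sulfenic acid. The reactant is a single molecule with two sulfur atoms joined to each other. S3 carries an isopropyl group and O4, which is drawn with a double bond to it, and the drawing fixes the configuration at S3 as a stereocentre. S9 has just two neighbours, S3 on one side and C7 on the other. C7 is a methylene carbon with two hydrogens, of which H7 is the one that changes partner, and it also carries a benzene ring. That ring has a trifluoromethyl group meta to C7. Counting along the chain from the hydrogen gives H7, C7, S9, S3 and O4, the five centres of the step, with O4 as the end atom that takes up H7. The loss of S9-S3 parts the molecule into two products. C7-S9 rises to a double bond, and C7 now bears one hydrogen, the benzene ring and S9, which is the thiocarbonyl sulfur at the end of the molecule. In the sulfenic acid, S3 bears the isopropyl group and a single bond to O4, and O4 bears the former H7. Geometries from B3LYP-D3(BJ)/def2-SVP; on them electronic energies in the gas phase, barriers from the reactant at its lowest located minimum. Between M06-2X/def2-TZVP and ωB97M-V/def2-TZVP this step's barrier moves by +2.4 kcal/mol: from 23.9 kcal/mol to 26.3 kcal/mol. Computed alike, 96 steps of its class show a median move of +2.1 kcal/mol; between +1.8 kcal/mol and +2.2 kcal/mol fall eight of ten moves: this step lies over the upper end of that span. The barrier at ωB97M-V/def2-TZVP of a next step computed alike is estimated by its barrier at M06-2X/def2-TZVP with the class's median added, give or take 0.3 kcal/mol: no fewer than eight of ten counted steps lay within the allowance. If nothing is added, this step's barrier at M06-2X/def2-TZVP is 2.4 kcal/mol off the one at ωB97M-V/def2-TZVP; the sum comes to 26.0 kcal/mol with the median, 0.3 kcal/mol away: within the allowance; the allowance is the longer of the span's two sides from the median, so a step beyond the end nearer the median can still lie within the allowance. This step is not among the 96 steps counted.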